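Which bonds change when this sulfur ring with a phenyl group on it opens?

Begin with what sits at the reacting atoms in the drawing `c1ccc([C@@H:7]2[CH:2]=[CH:3][S:1]2)cc1>>c1ccc(/[CH:7]=[CH:2]/[CH:3]=[S:1])cc1`: C7 carries a phenyl group and one hydrogen, and it is bonded to the sulfur S1. The step drawn here, read from left to right, is a four-electron ring opening of a 2H-thiete.

On the left stands `[CH:3]1=[CH:2][C@@H:7](c2ccccc2)[S:1]1`, a four-membered ring of three carbons and one sulfur, in the sequence S1, C7, C2, C3. C7 is the saturated ring carbon and a stereocentre. C2 and C3 share the ring's double bond, and each of them bears one hydrogen. On the right stands `[S:1]=[CH:3]/[CH:2]=[CH:7]/c1ccccc1`, an open chain with a thioaldehyde group at C3 and the phenyl group at its other end, on C7.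

The ring bond S1-C7 breaks, and S1 stays attached through C3 alone. S1-C3 rises to a double bond. C3-C2 drops to a single bond. C2-C7 rises to a double bond, drawn trans, with the phenyl group on C7 and the thioaldehyde carbon on C2 at opposite sides. C7 is no stereocentre on the right.

One set of geometries, optimised at B3LYP-D3(BJ)/def2-SVP, serves both levels; reaction energies are differences between the reactant and the product, each at its lowest located minimum; the comparison is of electronic energies in the gas phase. This step's reaction energy is -9.2 kcal/mol at M06-2X/def2-TZVP and -7.2 kcal/mol at ωB97M-V/def2-TZVP, a shift of +2.0 kcal/mol. For this class (106 counted steps), the median shift is +1.4 kcal/mol and eight of ten fall between +0.6 kcal/mol and +2.1 kcal/mol; among those counted, this step lies inside that span. With a further step of this class in hand, add 1.4 kcal/mol to its reaction energy at M06-2X/def2-TZVP to estimate the one at ωB97M-V/def2-TZVP, usually to within 0.8 kcal/mol, that span's farthest reach from its median; the margin tells how well the one level can stand in for the other in this class, not how accurate either is; in this class the margin exceeds half of the median shift (0.8 kcal/mol against 1.4 kcal/mol): eight of ten counted steps shift the same way, by anything from +0.6 kcal/mol to +2.1 kcal/mol, so the rule gives the direction rather than the size. Worked on this step, -9.2 kcal/mol plus 1.4 kcal/mol makes -7.8 kcal/mol, where ωB97M-V/def2-TZVP gives -7.2 kcal/mol; the difference, 0.6 kcal/mol, is inside the margin; taken over unchanged, the value at M06-2X/def2-TZVP would lie 2.0 kcal/mol from the one at ωB97M-V/def2-TZVP.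

How often such an estimate holds was counted on some computed cases of the class; for further cases it may hold less often.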